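`c1cncc([C:1](c2cccnc2)=[CH:5][CH2:4][N:8]=[N+:7]=[N-:9])c1`

Two bonds have to change as drawn: N9-C1 forms and N8-C4 breaks, in the reaction `c1cncc([C:1](c2cccnc2)=[CH:5][CH2:4][N:8]=[N+:7]=[N-:9])c1>>c1cncc([C:1](c2cccnc2)([N:9]=[N+:7]=[N-:8])[CH:5]=[CH2:4])c1`. As drawn, from left to right, this step is a [3,3]-sigmatropic shift of an allylic azide (Winstein rearrangement).

In the reactant, C1 carries two pyridine rings, each joined through a ring carbon, and is doubly bonded to C5. C5 is singly bonded to the methylene carbon C4, and C4 bears the azide group through N8. The nitrogens run in the order N8, N7, N9, with a formal positive charge on N7 and a formal negative charge on N9. In the product the three nitrogens are attached to C1 through N9, the formal negative charge stands on N8, and C1 bears both pyridine rings. Read from N9 to C1, the atoms N9, N7, N8, C4, C5 and C1 form one unbroken chain of six: the new bond joins its two ends, and the bond that breaks lies at its middle. In the same step, C4-C5 rises to a double bond and C5-C1 drops to a single bond. The two nitrogen-nitrogen bonds are drawn double on both sides.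

For what follows, the level here is B3LYP-D3(BJ)/def2-SVP in the gas phase and the kind of energy electronic energy, save where another is named; a barrier is measured from the minimum at the reactant end of the path. Throughout, bond orders are Wiberg bond orders in the IAO basis and charges are IAO charges.

Along the path, look at N9 and C1, then at N8 and C4: 2% of the way along the stretch of the path in which the bonds change the electronic energy at B3LYP-D3(BJ)/def2-SVP in the gas phase lies 9.7 kcal/mol above the minimum at the reactant end of the path; N9-C1 measures 2.65 Å (bond order 0.03), N8-C4 measures 1.56 Å (0.86).

Where does the transition state lie? The transition state is reached at 52% of the stretch of the path in which the bonds change. What do N9-C1 and N8-C4 look like at that point? 52% of the way along the stretch of the path in which the bonds change the electronic energy at B3LYP-D3(BJ)/def2-SVP in the gas phase lies 25.6 kcal/mol above the minimum at the reactant end of the path; N9-C1 measures 2.17 Å (bond order 0.32), N8-C4 measures 2.31 Å (0.24). How high is this transition state? The climb comes out as a barrier of 25.6 kcal/mol at B3LYP-D3(BJ)/def2-SVP in the gas phase, in electronic energy, above the minimum at the reactant end of the path, beside a barrier of 29.0 kcal/mol at ωB97M-V/def2-TZVP//B3LYP-D3(BJ)/def2-SVP in the gas phase, in electronic energy, above the minimum at the reactant end of the path.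

How far have the forming and breaking bonds come at the transition state? At the transition state the two forming and breaking bonds stand, on average, at 55% of their change in bond order; under 40% counts as early and over 60% as late, so it is central; the per cent of the stretch measures something else, the place on the way.

Do N9-C1 and N8-C4 change together or one after the other? Along the path N9-C1 lags behind N8-C4. Taken bond by bond, N8-C4 is half changed at 32% of the stretch of the path in which the bonds change, while N9-C1 is half changed at 65% of that stretch. Along the path the bonds change in one stage.

Now turn again to N9 and C1, then to N8 and C4, near the close of the stretch: 98% of the way along the stretch of the path in which the bonds change the electronic energy at B3LYP-D3(BJ)/def2-SVP in the gas phase lies 14.5 kcal/mol above the minimum at the reactant end of the path; N9-C1 measures 1.57 Å (bond order 0.83), N8-C4 measures 2.79 Å (0.03). The point at 98% of that stretch is not the path's end: its energy stands 5.9 kcal/mol above the minimum at the product end of the path. The calculation gives a reaction energy of 8.6 kcal/mol at B3LYP-D3(BJ)/def2-SVP in the gas phase, in electronic energy, between the minima at the two ends of the path.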